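The forecaster thought of the cyclopropyl group before anything else: it should act as a mild electron donor through its bent bonds and feed the far end of the diene. The drawing behind that thought is `C1CC1/[CH:8]=[CH:2]/[CH:4]=[CH2:1].O=C[C:6](F)=[CH2:5]>>O=C[C@@:6]1(F)[CH2:1][CH:4]=[CH:2][C@@H:8](C2CC2)[CH2:5]1`.

As drawn, from left to right, this step is a Diels-Alder reaction.

Partner A is `[CH2:1]=[CH:4]/[CH:2]=[CH:8]/C1CC1`, which bears C1, C2, C4 and C8, and partner B is `[CH2:5]=[C:6](F)C=O`, which bears C5 and C6.

What can be read off the drawing? In partner A, C1 and C8 are the two ends of the chain, and the cyclopropyl group stands on C8. In partner B, C5 is the methylene end, and C6 bears the fluorine and the formyl group. The bonds C1-C6 and C8-C5 form, and a six-membered ring closes. C1-C4, C2-C8 and C6-C5 drop to single bonds, and C4-C2 rises to a double bond.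

Which contact should be the tighter one? The forecaster reasoned that C8 would be the more nucleophilic end of partner A, but was probably mistaken: a donor on C8 should give that role to the far end, C1. It argued that the aldehyde would make C5 the most electrophilic site of partner B. C6 carries both the fluorine and the carbonyl, and the forecaster judged it the less willing partner. The forecaster expected C8-C5 to be the shorter contact at the transition state and C1-C6 to be stretched out well beyond it.

What should the transition state look like? The forecaster expected an early one because one bond would still be long and the ring would still be far from closed.

How high should the climb be? The forecaster reasoned that tying two molecules together should bring a large entropic penalty, and that the free-energy barrier should carry this penalty on top of the electronic one.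

Now the calculation. As for the course of the step, the path runs in one stage.

How far apart are the reacting carbons at the saddle point? The optimised structure has C8-C5 measuring 2.09 Å at the transition state.

The forecast of 2.15 Å for C8-C5 proved 0.06 Å too long, which counts as a hit.

The other contact comes with C1-C6 measuring 2.42 Å.

The forecast of 2.55 Å for C1-C6 proved 0.13 Å too long, which counts as a hit.

In the finished ring the calculation has C1-C6 measuring 1.53 Å at the product end of the path and C8-C5 measuring 1.53 Å.

Charges are IAO charges and bond orders are Wiberg bond orders in the IAO basis, at B3LYP-D3(BJ)/def2-SVP. How far have the new bonds come at the saddle point? The structure carries a bond order of 0.45 for C8-C5 at the transition state and a bond order of 0.24 for C1-C6. The chain of partner A shows a bond order of 1.54 for C1-C4, a bond order of 1.39 for C4-C2 and a bond order of 1.39 for C2-C8, and partner B shows a bond order of 1.41 for C6-C5. In terms of progress, C8-C5 has made 45% of its change in bond order, and C1-C6 has made 24% of its change in bond order. The two forming bonds have made 35% of their change in bond order on average.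

The blind forecast that the transition state would be early holds: this is an early transition state.

Which partner gives up electrons on the way to the saddle point? The frontier orbitals frame the question: the gap from the HOMO of partner B to the LUMO of partner A at B3LYP-D3(BJ)/def2-SVP, 6.8 eV, is larger than the gap from the HOMO of partner A to the LUMO of partner B at B3LYP-D3(BJ)/def2-SVP, 3.6 eV. The charges answer it: partner A has given up 0.14 e of charge at the transition state, and partner B has taken up 0.14 e of charge at the transition state.

What does it cost to bring the two partners into their saddle-point shapes? Here the level is ωB97M-V/def2-TZVP//B3LYP-D3(BJ)/def2-SVP in the gas phase, energies are told in free energy (low modes after Grimme, 1 atm) and a barrier is measured from the separated molecules, save where something else is named. For the two distortions, the electronic distortion energy of partner A at B3LYP-D3(BJ)/def2-SVP in the gas phase, 19.9 kcal/mol, is larger than that of partner B, 10.0 kcal/mol. Against that cost stands an electronic interaction energy of -19.3 kcal/mol between the two distorted partners at the transition state at B3LYP-D3(BJ)/def2-SVP in the gas phase.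

What does the whole step deliver? From one side of the arrow to the other, the calculation arrives at a -28.6 kcal/mol reaction energy at ωB97M-V/def2-TZVP//B3LYP-D3(BJ)/def2-SVP in the gas phase, in free energy (low modes after Grimme, 1 atm), between the separate, relaxed molecules of the two sides.

That leaves the height of the climb. The first figure is a 10.5 kcal/mol barrier at B3LYP-D3(BJ)/def2-SVP in the gas phase, in electronic energy, above the separated molecules. Across five levels of theory, the barrier in free energy (low modes after Grimme, 1 atm) above the separated molecules in the gas phase, always with the saddle point and the minima on both sides as optimised at B3LYP-D3(BJ)/def2-SVP, comes to 26.2 kcal/mol at B3LYP-D3(BJ)/def2-SVP, 35.7 kcal/mol at B3LYP/6-31G(d), 29.8 kcal/mol at M06-2X/6-311+G(d,p), 26.9 kcal/mol at PBE0-D3(BJ)/def2-TZVP and 32.8 kcal/mol at ωB97M-V/def2-TZVP.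

The blind forecast of 25.0 kcal/mol for the barrier in free energy (low modes after Grimme, 1 atm) above the separated molecules at ωB97M-V/def2-TZVP//B3LYP-D3(BJ)/def2-SVP in the gas phase proved 7.8 kcal/mol too low.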